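On the ring of `C#C[C@@H:2]1C[CH:4]=[CH:6][CH:1]=[CH:5]1>>C#C[C:2]1=[CH:5][CH:1]=[CH:6][CH2:4]C1`, C2 carries an ethynyl group and the hydrogen H2, with C5 beside it on one side and a ring methylene group that bears no label on the other. As drawn, from left to right, this step is a [1,5]-sigmatropic hydrogen shift.

The reactant is a six-membered carbon ring with two double bonds in a row. One double bond joins C5 and C1, the other joins C6 and C4, and a single bond links C1 and C6. Each of these four carbons carries one hydrogen. The remaining two ring carbons are saturated: C2, with its ethynyl group, and the unlabelled methylene group. That methylene group stands between C2 and C4, and C2 is a stereocentre as drawn, with H2, the ethynyl group, C5 and the methylene group as its four different neighbours. The ethynyl group keeps its triple bond on both sides of the arrow, and none of its atoms is on the list of changing bonds.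

Now follow the chain of five carbons C2, C5, C1, C6, C4. H2 starts on one end of this chain and finishes on the other. H2-C2 breaks and H2-C4 forms. C2-C5 rises to a double bond, and C1-C6 rises to a double bond. C5-C1 drops to a single bond, and C6-C4 drops to a single bond.

The new double bonds place the ethynyl group directly on a diene, with C2 as one of its end carbons. C4 now bears two hydrogens, the former H2 among them, and stands beside the unlabelled methylene group.

Counted from the reactant at its lowest located minimum: electronic energies, gas phase, geometries from B3LYP-D3(BJ)/def2-SVP throughout. This step's barrier is 41.0 kcal/mol at M06-2X/def2-TZVP and 41.3 kcal/mol at ωB97M-V/def2-TZVP: it moves by +0.3 kcal/mol. Eight of ten of the 502 steps of its class computed alike show a move between -0.4 kcal/mol and +1.0 kcal/mol, with a median of +0.2 kcal/mol: this step lies inside that span. Between M06-2X/def2-TZVP and ωB97M-V/def2-TZVP the class's median move is small, +0.2 kcal/mol: on a next step of this class computed alike it is the allowance that counts: 0.8 kcal/mol around the barrier at M06-2X/def2-TZVP with the median added, as in eight of ten or more of these steps. Tried on this step: 41.2 kcal/mol expected, 41.3 kcal/mol found at ωB97M-V/def2-TZVP: off by 0.1 kcal/mol, inside the allowance.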